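`C1CC1[N+:7](=[CH2:8])[O-:6].C[C:2](CO)=[CH2:5]`

Bonds to make here: C8-C2 and O6-C5. Two bonds form and none is drawn as breaking outright. C8-N7 drops to a single bond, and C2-C5 drops to a single bond. Note to self, the whole step as drawn: `C1CC1[N+:7](=[CH2:8])[O-:6].C[C:2](CO)=[CH2:5]>>C[C@:2]1(CO)[CH2:8][N:7](C2CC2)[O:6][CH2:5]1`. The step drawn here, read from left to right, is a 1,3-dipolar cycloaddition of a nitrone to an alkene.

Left side, one partner at a time. The nitrone `C1CC1[N+:7](=[CH2:8])[O-:6]` has N7 at its middle, with three groups attached: C8 as a methylene end, O6, and the cyclopropyl ring. The formal charges sit there too, positive on N7 and negative on O6. In the alkene `C[C:2](CO)=[CH2:5]`, C2 carries the methyl group and the hydroxymethyl group, and C5 is the methylene end of the double bond. So C8 ends up bonded to C2, and O6 ends up bonded to C5.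

The product `C[C@:2]1(CO)[CH2:8][N:7](C2CC2)[O:6][CH2:5]1` holds a five-membered ring. Going round it: C2, C8, N7, O6, C5, and back to C2. C2 has four carbon neighbours there: the methyl carbon, the hydroxymethyl carbon, C8 and C5, and it is drawn as a stereocentre. N7 keeps the cyclopropyl ring and O6, and both formal charges are gone. C5 now sits between C2 and O6, and C8 sits between N7 and C2. The cyclopropyl ring is three-membered and stays whole in the drawing.

The calculated transition state has the endo shape. The path runs in one stage.

Two conventions for the rest of these notes. What follows is electronic energy at B3LYP-D3(BJ)/def2-SVP in the gas phase, with each barrier counted from the complex of the two partners, wherever nothing else is named. By bond order is meant the Wiberg bond order in the IAO basis, by charge the IAO charge.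

Start with the atom pairs C8 with C2 and O6 with C5. At 25% of the stretch of the path in which the bonds change, the electronic energy at B3LYP-D3(BJ)/def2-SVP in the gas phase is 18.5 kcal/mol above the complex of the two partners, with C8-C2 at 2.42 Å (bond order 0.14), O6-C5 at 2.35 Å (0.14).

Where does the transition state lie? The transition state lies at 51% of the stretch of the path in which the bonds change.

How high is it? The calculation puts it at a barrier of 24.4 kcal/mol at B3LYP-D3(BJ)/def2-SVP in the gas phase, in electronic energy, above the complex of the two partners. Next to that goes a barrier of 26.2 kcal/mol at ωB97M-V/def2-TZVP//B3LYP-D3(BJ)/def2-SVP in the gas phase, in electronic energy, above the complex of the two partners.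

How much of the change in C8-C2 and O6-C5 is done there? The two forming bonds have made 42% of their change in bond order at the transition state, on average: by that measure (under 40% early, over 60% late) it is central; where it lies on the way, in per cent of the stretch, is another measure.

Back to C8 with C2 and O6 with C5: at 51% of the stretch of the path in which the bonds change, the electronic energy at B3LYP-D3(BJ)/def2-SVP in the gas phase is 24.4 kcal/mol above the complex of the two partners, with C8-C2 at 2.08 Å (bond order 0.44), O6-C5 at 2.12 Å (0.37).

The point at 51% of that stretch is not the path's end: its energy stands 35.3 kcal/mol above the minimum at the product end of the path. The step has a reaction energy of -10.9 kcal/mol at B3LYP-D3(BJ)/def2-SVP in the gas phase, in electronic energy, between the minima at the two ends of the path.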